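What can be read off the drawing before any energy is asked for? The diene `[CH2:1]=[CH:5]/[CH:2]=[CH:6]/C` carries a methyl group on C6 and nothing but hydrogen on C1. The alkene `N#C/[CH:4]=[CH:7]/Cl` bears a cyano group on C4 and a chlorine on C7. C1-C4 forms and C6-C7 forms, and the reacting atoms make a ring of six atoms at the endo transition state. C1-C5, C2-C6 and C4-C7 each drop to a single bond, while C5-C2 rises to a double bond. The product is the cyclohexene `C[C@@H]1C=CC[C@H](C#N)[C@H]1Cl`, with methyl, chlorine and cyano on three neighbouring ring carbons.

How high should the climb be? The forecaster reasoned that the cyano group pulls electrons out of the alkene and would speed the addition. It thought the methyl group would help the diene as a weak donor. The forecaster argued that the bond at C6 joins two substituted carbons, and that the chlorine would do little electronically. The barrier was therefore expected to lie somewhat above that of a plainer cyano alkene with a plainer diene. For the reaction energy, the forecaster reasoned that trading two pi bonds for two sigma bonds should release much energy, and it thought the three neighbouring substituents would trim that release slightly.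

A number means nothing until its convention is fixed: unless something else is named, an energy here is an electronic energy at ωB97M-V/def2-TZVP on geometries from B3LYP-D3(BJ)/def2-SVP in the gas phase, and a barrier is counted from the separated molecules. For the saddle point the calculation gives a barrier of 19.4 kcal/mol in electronic energy above the separated molecules at ωB97M-V/def2-TZVP//B3LYP-D3(BJ)/def2-SVP in the gas phase. On the height of the step, the blind forecast of 22.0 kcal/mol for the barrier in electronic energy above the separated molecules at ωB97M-V/def2-TZVP//B3LYP-D3(BJ)/def2-SVP in the gas phase was 2.6 kcal/mol too high. The blind forecast of -36.0 kcal/mol for the reaction energy in electronic energy between the separate, relaxed molecules of the two sides at ωB97M-V/def2-TZVP//B3LYP-D3(BJ)/def2-SVP in the gas phase was 11.6 kcal/mol too high.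

Which further quantities can be called the barrier of this same saddle point? Vibration comes next: going from electronic energy to electronic energy with zero-point energy at B3LYP-D3(BJ)/def2-SVP in the gas phase raises the barrier, counted from the separated molecules, by 2.0 kcal/mol. The enthalpy of activation is the difference in enthalpy between the transition state and the starting molecules, that is, the electronic difference with zero-point and thermal terms included. For this step, going from electronic energy to enthalpy at B3LYP-D3(BJ)/def2-SVP in the gas phase moves the barrier, counted from the separated molecules, by 1.0 kcal/mol, which counts as about the same. What happens when the step is counted in free energy? There, going from electronic energy to free energy (harmonic, 1 atm) at B3LYP-D3(BJ)/def2-SVP in the gas phase raises the barrier, counted from the separated molecules, by 15.2 kcal/mol. Does the handling of the low modes matter? With that treatment the optimised structures yield a barrier of 35.1 kcal/mol in free energy (low modes after Grimme, 1 atm) above the separated molecules at ωB97M-V/def2-TZVP//B3LYP-D3(BJ)/def2-SVP in the gas phase. The last thing to be known is the standard state, and with the harmonic treatment the same saddle point has a barrier of 32.8 kcal/mol in free energy (harmonic, 1 M) above the separated molecules at ωB97M-V/def2-TZVP//B3LYP-D3(BJ)/def2-SVP in the gas phase.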